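How high is the barrier for this addition, and how close can someone come who sees only the structures?

Start with what the forecaster could see: the structures, the bonds that change, the level and the medium. It could see no number of the calculation. The drawn reaction is `[CH2:2]=[O+:9][O-:6].C[N:4](C)/[CH:7]=[CH:3]/C=O>>C[N:4](C)[C@@H:7]1[CH2:2][O:9][O:6][C@H:3]1C=O`.

As drawn, from left to right, this step is a 1,3-dipolar cycloaddition of a carbonyl oxide to an alkene.

Partner A is `[CH2:2]=[O+:9][O-:6]`, which bears C2, O6 and O9, and partner B is `C[N:4](C)/[CH:7]=[CH:3]/C=O`, which bears C3, N4 and C7. Two bonds form, C2-C7 and O6-C3. The product holds a five-membered ring. In partner B, the dimethylamino group stands on C7 and the formyl group on C3.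

The forecaster pictured O6 as the electron-rich end of the dipole and C2 as the electrophilic end. It reasoned that the dimethylamino group would push electron density through the double bond toward C3 and on into the aldehyde, which would leave C7 electron-poor and C3 electron-rich. The forecaster judged that O6 bonding to C3 and C2 bonding to C7 would be a mismatched pairing. It reasoned that the mismatch would raise the barrier, but that the reactive dipole should still keep it low. The forecaster expected O6-C3 to be the shorter bond at the transition state and C2-C7 the longer, because it pictured that bond as shorter in the product and O6 as the more polarizable terminus. The forecaster concluded that both bonds would still be long at the transition state and that the transition state would be early.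

Now the calculation. It finds a saddle point with a single imaginary frequency of 311i cm-1, and along the path the bonds change in one stage.

Take C2-C7. The path runs to a C2-C7 distance of 1.56 Å at the product end of the path, and the optimised saddle point has a C2-C7 distance of 2.16 Å at the transition state. The forecast of 2.25 Å for C2-C7 came out 0.09 Å too long, which counts as a hit.

Then O6-C3. Here the path runs to an O6-C3 distance of 1.41 Å at the product end of the path, and the saddle point has an O6-C3 distance of 2.26 Å at the transition state. The forecast of 2.05 Å for O6-C3 came out 0.21 Å too short. The guess that O6-C3 would be the shorter of the two forming bonds at the transition state did not hold.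

A word on the yardstick for the bonds: the bond orders are of Wiberg's kind, in the IAO basis and the charges are IAO charges, at B3LYP-D3(BJ)/def2-SVP. The forming bonds stand at a bond order of 0.36 for C2-C7 at the transition state and a bond order of 0.24 for O6-C3. In the same structure, the neighbouring bonds show a bond order of 1.30 for C2-O9, a bond order of 1.38 for C7-C3 and a bond order of 1.15 for N4-C7. C2-C7 has made 38% of its change in bond order, and O6-C3 has made 25% of its change in bond order. The two forming bonds have made 31% of their change in bond order on average, with a synchronicity of 0.79 at the transition state. The blind forecast that the transition state would be early holds: this is an early transition state.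

The electrons have moved as well: partner A has taken up 0.11 e of charge at the transition state, and partner B has given up 0.11 e of charge at the transition state.

Now the energies. The level is PBE0-D3(BJ)/def2-TZVP//B3LYP-D3(BJ)/def2-SVP in the gas phase and the energies are given in electronic energy, unless something else is named; a barrier is counted from the separated molecules. Getting ready for the saddle point takes 10.2 kcal/mol of electronic energy to distort partner A into its transition-state shape at B3LYP-D3(BJ)/def2-SVP in the gas phase. Partner B needs 6.5 kcal/mol of electronic energy to distort partner B into its transition-state shape at B3LYP-D3(BJ)/def2-SVP in the gas phase. Opposite these costs stands an electronic interaction energy of -17.3 kcal/mol between the two distorted partners at the transition state at B3LYP-D3(BJ)/def2-SVP in the gas phase. The step as a whole comes with a reaction energy of -52.9 kcal/mol in electronic energy between the separate, relaxed molecules of the two sides at PBE0-D3(BJ)/def2-TZVP//B3LYP-D3(BJ)/def2-SVP in the gas phase.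

Last comes the climb itself. The calculation has a barrier of 13.8 kcal/mol in electronic energy above the complex of the two partners at PBE0-D3(BJ)/def2-TZVP//B3LYP-D3(BJ)/def2-SVP in the gas phase. On the geometries optimised at B3LYP-D3(BJ)/def2-SVP, the saddle point's and those of the minima on both sides, the barrier in electronic energy above the separated molecules in the gas phase comes to 3.8 kcal/mol at B3LYP-D3(BJ)/def2-TZVP, 3.3 kcal/mol at ωB97M-V/def2-TZVP and 1.8 kcal/mol at PBE0-D3(BJ)/def2-TZVP. The blind forecast of 8.0 kcal/mol for the barrier in electronic energy above the separated molecules at PBE0-D3(BJ)/def2-TZVP//B3LYP-D3(BJ)/def2-SVP in the gas phase came out 6.2 kcal/mol too high.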